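The forecaster could see the two drawn structures, the list of bonds that change, and the method and medium to be used; it could see no energy, no length and no bond order. The reactant `N/[C:5](O)=[C:7](/N)[CH2:1][CH:9]=O` carries a formyl group, with carbon C9, on the methylene carbon C1. C1 is joined to C7, which bears an amino group, and C7 is doubly bonded to C5, which bears an amino and a hydroxyl group. In the product `N[C:5](O)([CH:9]=O)[C:7](N)=[CH2:1]` the formyl group stands on C5. Thus C5-C9 forms and C1-C9 breaks. C5-C7 drops to a single bond, and C1-C7 rises to a double bond. The reacting atoms C1, C7, C5 and C9 close a ring of four atoms at the transition state.

The forecaster pictured a bridged arrangement in which the migrating carbon would be partly bonded to both of its partners. It reasoned that the amino and hydroxyl groups should push electrons from the double bond toward the formyl carbon. The forecaster thought that the carbonyl oxygen could take up the density shifted in this way, and that this pairing should ease the shift compared with the migration of a plain alkyl group. The forecaster argued that the bridged geometry would still be costly and that the conjugation of the starting alkene would be lost on the way. From these opposing effects the forecaster inferred its value for the barrier. For the geometry, the forecaster assumed that both partial bonds of such a bridge should be stretched to the same length. The forecaster judged that the transition state should lie in the middle of the path.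

The geometry comes before the energy. At the ends of the path the calculation gives C1-C9 measuring 1.51 Å at the reactant end of the path and C5-C9 measuring 1.54 Å at the product end of the path. At the saddle point it gives lengths of 1.74 Å for C5-C9 and 1.69 Å for C1-C9 at the transition state. How far each bond has changed is read from bond orders; bond orders are Wiberg bond orders in the IAO basis and charges are IAO charges. The migrating carbon is held by a C5-C9 bond order of 0.63 at the transition state and a C1-C9 bond order of 0.74. In terms of progress, C5-C9 has made 69% of its change in bond order, while C1-C9 has made 27% of its change in bond order. For the pair as a whole, the two forming and breaking bonds have made 48% of their change in bond order on average. The carbon chain below the bridge shows a C1-C7 bond order of 1.10 and a C5-C7 bond order of 1.04. As for the course of the path, along the path the bonds change in one stage. The charge on the migrating carbon goes from C9 with a charge of 0.27 e at the reactant end of the path to C9 with a charge of 0.17 e at the transition state.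

Next comes the height of the saddle point, and a convention is needed: the level is B3LYP-D3(BJ)/def2-SVP in the gas phase and the energies are given in electronic energy, unless something else is named; a barrier is counted from the minimum at the reactant end of the path. The calculation gives a barrier of 35.8 kcal/mol in electronic energy above the minimum at the reactant end of the path at B3LYP-D3(BJ)/def2-SVP in the gas phase. With two other functionals on the same geometry, the same saddle point gives a barrier in electronic energy above the minimum at the reactant end of the path in the gas phase of 35.2 kcal/mol at M06-2X/def2-TZVP, 35.0 kcal/mol at ωB97M-V/def2-TZVP and 35.8 kcal/mol at B3LYP-D3(BJ)/def2-SVP. The two minima are separated by a reaction energy of -4.4 kcal/mol in electronic energy between the minima at the two ends of the path at B3LYP-D3(BJ)/def2-SVP in the gas phase.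

The verdicts can now be taken item by item. On the forming bond: the blind forecast of 2.05 Å for C5-C9 at the transition state came out 0.31 Å too long. On the breaking bond: the forecast of 2.05 Å for C1-C9 came out 0.36 Å too long. On the place of the saddle point along the path: the blind forecast that the transition state would be central holds: the saddle point is central. On the barrier: the blind forecast of 38.0 kcal/mol for the barrier in electronic energy above the minimum at the reactant end of the path at B3LYP-D3(BJ)/def2-SVP in the gas phase came out 2.2 kcal/mol too high.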